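`C[O:9][C:8]Cl.O=[N+]([O-])c1cccc([SiH3:1])c1`

Which bonds are new and which are gone at C8 and Si1 in the step drawn below? The reacting carbon C8 bears a chlorine atom and a methoxy group attached through O9. The reacting silicon Si1 stands on a benzene ring, and a nitro group sits on that ring meta to Si1. The nitrogen of that group is drawn with a formal positive charge and one of its oxygens with a formal negative charge, while C8 is drawn with no formal charge. The step is drawn as `C[O:9][C:8]Cl.O=[N+]([O-])c1cccc([SiH3:1])c1>>C[O:9][C@H:8](Cl)[SiH2:1]c1cccc([N+](=O)[O-])c1`. As drawn, from left to right, this step is an insertion of a singlet carbene into the Si-H bond of a hydrosilane. The left side holds two molecules. The first, `C[O:9][C:8]Cl`, is the carbene, and its carbon C8 has two neighbours and carries no hydrogen. The second, `O=[N+]([O-])c1cccc([SiH3:1])c1`, is the hydrosilane, and its Si1 carries three hydrogens, H1 among them. The right side holds one molecule, `C[O:9][C@H:8](Cl)[SiH2:1]c1cccc([N+](=O)[O-])c1`, which contains every atom of both molecules on the left. Two bonds are new in it, C8-Si1 and C8-H1, and one bond is gone, Si1-H1. C8 now has four neighbours and is drawn as a stereocentre with one configuration, and Si1 carries two hydrogens. A single level serves throughout, B3LYP-D3(BJ)/def2-SVP in the gas phase, for geometries and harmonic frequencies too; for both reaction energies the reactant side's energy is taken off the product side's: a difference between the separate, relaxed molecules of the two sides; in this class two molecules become one; the free energies refer to 298.15 K and to ideal gases at 1 atm each; by the entropy term is meant minus the temperature times the step's change of entropy: plus where entropy falls, minus where it rises. A correction of +17.4 kcal/mol leads from this step's reaction energy of -64.4 kcal/mol in electronic energy to -47.0 kcal/mol in free energy. Two molecules end as one, so free motion has turned into vibration: the entropy term alone comes to +13.2 kcal/mol; the rest of the correction, +4.2 kcal/mol, is zero-point energy and thermal enthalpy. Leaving the class aside and counting all 30,148 computed steps in which two molecules become one, none larger than 28 non-hydrogen atoms, the corrections have their median at +18.1 kcal/mol; +16.0 kcal/mol to +19.8 kcal/mol holds four in five; where no class is known, the rule by the count of molecules serves: add 18.1 kcal/mol to the electronic reaction energy and keep a margin of 2.1 kcal/mol. That count is mostly of cycloadditions, though, and a whole class of any kind can lie outside its margin, often at about 15 kcal/mol. In this class by itself 41 steps are counted: a median correction of +16.6 kcal/mol, with four in five from +15.4 kcal/mol to +18.3 kcal/mol; this step lies inside that range. On a further step of the class the estimate of the reaction energy in free energy is its electronic reaction energy plus 16.6 kcal/mol, with a margin of 1.7 kcal/mol (that range's widest reach from the median: at least four in five of the counted corrections are inside that margin); neither margin says how accurate a reaction energy is at this level: each measures the spread of the correction. Here the rule by the count of molecules yields -46.3 kcal/mol and the calculation -47.0 kcal/mol: a gap of 0.7 kcal/mol, inside that rule's margin of 2.1 kcal/mol. By the class's median, -64.4 kcal/mol plus 16.6 kcal/mol, the estimate for this step is -47.8 kcal/mol: a gap of 0.8 kcal/mol to the computed -47.0 kcal/mol, inside the class's margin of 1.7 kcal/mol; the nearer estimate is the one by the count of molecules.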